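Which bonds have to be made and which broken in `c1ccc(O[C:6]([CH:10]=[C:4]=[O:3])=[O:2])cc1.C[C:5]#[C:7]C>>C[c:5]1[o:2][c:6](Oc2ccccc2)[cH:10][c:4](=[O:3])[c:7]1C`? The step drawn here, read from left to right, is a [4+2] cycloaddition of an alpha-oxoketene with an alkyne to a 4H-pyran-4-one.

Two bonds have to be made: O2-C5 and C4-C7. And what has to be broken? No bond is lost outright; you get changes of bond type instead. O2-C6 drops to a single bond, C10-C4 drops to a single bond, and C6-C10 rises to a double bond.

Now look at the partners. In `[O:3]=[C:4]=[CH:10][C:6](=[O:2])Oc1ccccc1`, the reacting part is the chain of O2, C6, C10 and C4. C6 carries the carbonyl oxygen O2 and a phenoxy group, so this molecule is a phenyl ester. C10 carries one hydrogen and is doubly bonded to C4, and C4 is the ketene carbon, doubly bonded to O3 as well.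

What about the other partner? `C[C:5]#[C:7]C` is the alkyne: C5 and C7 are joined by a triple bond, and each carries a methyl group. Which alkyne carbon meets which end of the chain? The labels tell you: O2 takes C5, and C4 takes C7. The triple bond C5-C7 is a double bond in the product.

What is new in `C[c:5]1[o:2][c:6](Oc2ccccc2)[cH:10][c:4](=[O:3])[c:7]1C`? You have a six-membered ring, closed by O2-C5 and C4-C7, with O2 as its one ring oxygen. The two methyl groups now stand on neighbouring ring carbons, the phenoxy group stays on C6, and C4 bears O3 as a ring ketone.

Barriers from the separated molecules, in electronic energy, in the gas phase, on geometries optimised at B3LYP-D3(BJ)/def2-SVP. From B3LYP-D3(BJ)/def2-SVP to ωB97M-V/def2-TZVP this step's barrier goes from 14.8 kcal/mol to 22.5 kcal/mol: by +7.7 kcal/mol. The class's own record, 127 steps computed alike: a median move of +7.4 kcal/mol, eight of ten from +6.1 kcal/mol to +8.2 kcal/mol: this step lies inside that span. The barrier at B3LYP-D3(BJ)/def2-SVP with the class's median added came within 1.3 kcal/mol of the barrier at ωB97M-V/def2-TZVP in eight of ten or more of these steps: allow for as much on a next step of the class. For this step the sum is 22.2 kcal/mol and the barrier at ωB97M-V/def2-TZVP 22.5 kcal/mol: 0.3 kcal/mol apart, within the allowance; with nothing added the two barriers lie 7.7 kcal/mol apart; this step is one of the 127 steps counted.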